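All that a forecaster had was the drawn structures and the bonds marked to form and break; it had no number of the calculation. The reaction as drawn is `CC(=O)c1ccc[c:4]([O:1]/[C:9](C)=[N:8]/C)c1>>CC(=O)c1ccc[c:4]([N:8](C)[C:9](C)=[O:1])c1`.

The step drawn here, read from left to right, is a Chapman rearrangement.

On the left, the ring carbon C4 is bonded to O1, and O1 is bonded to C9. C9 carries a methyl group and a double bond to N8, which carries a methyl group of its own. An acetyl group stands on the ring, meta to C4. On the right, C4 is bonded to N8, and O1 is the carbonyl oxygen on C9. Reading across the arrow, C4-N8 forms and C4-O1 breaks, while O1-C9 rises to a double bond and C9-N8 drops to a single bond.

The forecaster pictured an attack of N8 on the ring carbon C4 with C4-O1 loosening. It reasoned that an imine nitrogen would be a weak nucleophile toward an unactivated ring carbon. The forecaster argued that a meta acetyl group could help only inductively. The forecaster judged that a thermal rearrangement of this sort would need strong heating. For the geometry, the forecaster reasoned that the tight array around C4 would force both partial bonds to be fairly short. It expected C4-O1 to be somewhat shorter than C4-N8 since oxygen would be the smaller atom and that bond only partly ruptured. It thought bond formation and bond breaking would be comparably advanced with C4 roughly midway between its two partners. The forecaster concluded that the transition state would be central.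

What follows is electronic energy at ωB97X-D/def2-TZVP on geometries from B3LYP-D3(BJ)/def2-SVP in the gas phase wherever nothing else is named, with each barrier counted from the minimum at the reactant end of the path. The path has a single stage. Over that path the calculation gives a barrier in electronic energy above the minimum at the reactant end of the path at ωB97X-D/def2-TZVP//B3LYP-D3(BJ)/def2-SVP in the gas phase that comes to 41.0 kcal/mol. The blind forecast of 38.0 kcal/mol for the barrier in electronic energy above the minimum at the reactant end of the path at ωB97X-D/def2-TZVP//B3LYP-D3(BJ)/def2-SVP in the gas phase was 3.0 kcal/mol too low. The step as a whole has a -18.9 kcal/mol reaction energy in electronic energy between the minima at the two ends of the path at ωB97X-D/def2-TZVP//B3LYP-D3(BJ)/def2-SVP in the gas phase.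

Now the geometry, starting from the bond that is lost. The reactant has C4-O1 measuring 1.38 Å at the reactant end of the path. What do the two bonds at C4 look like at the saddle point? The optimised structure has C4-N8 measuring 1.82 Å at the transition state. The forecast of 2.05 Å for C4-N8 was 0.23 Å too long. The bond to oxygen shows C4-O1 measuring 1.70 Å. The forecast of 1.92 Å for C4-O1 was 0.22 Å too long. The product has C4-N8 measuring 1.43 Å at the product end of the path.

Bond orders are Wiberg bond orders in the IAO basis and charges are IAO charges, at B3LYP-D3(BJ)/def2-SVP. The two partial bonds at the saddle point carry a C4-N8 bond order of 0.52 at the transition state and a C4-O1 bond order of 0.58. The two bonds to C9 show an O1-C9 bond order of 1.27 and a C9-N8 bond order of 1.56. The charges can be read atom by atom. The nitrogen goes from -0.33 e on N8 at the reactant end of the path to -0.22 e on N8 at the transition state. The oxygen goes from -0.32 e on O1 at the reactant end of the path to -0.39 e on O1 at the transition state. The ring carbon goes from 0.20 e on C4 at the reactant end of the path to 0.24 e on C4 at the transition state.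

How far along the path does the saddle point stand? C4-N8 has covered 49% of the way to its product bond order, and C4-O1 has covered 42% of the way to its product bond order. The two forming and breaking bonds have made 46% of their change in bond order on average. The blind forecast that the transition state would be central holds: the saddle point is central.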